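Let me read the ring in `N#Cc1ccc([C:2]2=[C:9](F)[C:7](=[O:5])[C:6](=[O:1])[O:4]2)cc1`. It has five atoms: C2, C9, C7, C6 and O4. C2 carries a phenyl ring with a cyano group at its para position, and C2 is double-bonded to C9. C9 carries the fluorine. C7 is a ketone carbon with O5 on it. C6 is a second carbonyl carbon with O1 on it, and it is bonded to C7 and to the ring oxygen O4. So C6 has two ring neighbours, and those are the two contacts I care about.

I write the step down as drawn: `N#Cc1ccc([C:2]2=[C:9](F)[C:7](=[O:5])[C:6](=[O:1])[O:4]2)cc1>>N#Cc1ccc([C:2]([C:9](F)=[C:7]=[O:5])=[O:4])cc1.[C-:6]#[O+:1]`. As drawn, from left to right, this step is a loss of carbon monoxide from a furan-2,3-dione to an alpha-oxoketene.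

I read the changes off the drawing. O4-C6 breaks. C6-C7 breaks. C6 leaves with O1 as carbon monoxide, and C6-O1 rises to a triple bond. What stays behind is an open chain. C9-C2 drops to a single bond. O4-C2 rises to a double bond. C7-C9 rises to a double bond.

I have one saddle point for this step. It and the minima on both sides were optimised at B3LYP-D3(BJ)/def2-SVP. Every other level is a single point on those geometries. How high is the barrier? How far does that number differ from one level to the next? What energy lies between the two sides? I fix the convention now: energies are given in electronic energy at B3LYP-D3(BJ)/def2-SVP in the gas phase and a barrier is counted from the reactant at its lowest located minimum, unless something else is named.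

I take the shifts one at a time. I begin with a change of method and basis set: going from B3LYP-D3(BJ)/def2-SVP to M06-2X/6-311+G(d,p)//B3LYP-D3(BJ)/def2-SVP, in electronic energy in the gas phase, lowers the barrier, counted from the reactant at its lowest located minimum, by 2.6 kcal/mol. Next I keep that method and change the basis set: going from B3LYP-D3(BJ)/def2-SVP to M06-2X/def2-TZVP//B3LYP-D3(BJ)/def2-SVP, in electronic energy in the gas phase, moves the barrier, counted from the reactant at its lowest located minimum, by 0.9 kcal/mol: the two values count as about the same. Now I change the method and keep that basis set: going from B3LYP-D3(BJ)/def2-SVP to PBE0-D3(BJ)/def2-TZVP//B3LYP-D3(BJ)/def2-SVP, in electronic energy in the gas phase, raises the barrier, counted from the reactant at its lowest located minimum, by 5.0 kcal/mol. The last change is to another method and basis set: going from B3LYP-D3(BJ)/def2-SVP to ωB97X-D/def2-SVP//B3LYP-D3(BJ)/def2-SVP, in electronic energy in the gas phase, raises the barrier, counted from the reactant at its lowest located minimum, by 4.1 kcal/mol.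

Now the barriers themselves, in the same order. Level after level on the same structures (the saddle point and the minima on both sides, from B3LYP-D3(BJ)/def2-SVP), the barrier in electronic energy above the reactant at its lowest located minimum in the gas phase reads 35.1 kcal/mol at B3LYP-D3(BJ)/def2-SVP, 32.5 kcal/mol at M06-2X/6-311+G(d,p), 34.2 kcal/mol at M06-2X/def2-TZVP, 40.1 kcal/mol at PBE0-D3(BJ)/def2-TZVP and 39.2 kcal/mol at ωB97X-D/def2-SVP.

I turn to the other end of the path, the two product molecules. The calculation assigns the step a reaction energy of 30.6 kcal/mol between the separate, relaxed molecules of the two sides, in electronic energy at B3LYP-D3(BJ)/def2-SVP in the gas phase. The next single point brings a reaction energy of 22.8 kcal/mol between the separate, relaxed molecules of the two sides, in electronic energy at M06-2X/6-311+G(d,p)//B3LYP-D3(BJ)/def2-SVP in the gas phase. After the change of basis set I read a reaction energy of 24.2 kcal/mol between the separate, relaxed molecules of the two sides, in electronic energy at M06-2X/def2-TZVP//B3LYP-D3(BJ)/def2-SVP in the gas phase. The change of method brings a reaction energy of 34.4 kcal/mol between the separate, relaxed molecules of the two sides, in electronic energy at PBE0-D3(BJ)/def2-TZVP//B3LYP-D3(BJ)/def2-SVP in the gas phase. I close the series with a reaction energy of 30.9 kcal/mol between the separate, relaxed molecules of the two sides, in electronic energy at ωB97X-D/def2-SVP//B3LYP-D3(BJ)/def2-SVP in the gas phase.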